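What has to be known here begins with the drawing: `Clc1cccc([N:9]=[N+:8]=[N-:7])c1.c1coc([C:5]#[CH:3])c1>>Clc1cccc(-[n:9]2[n:8][n:7][c:5](-c3ccco3)[cH:3]2)c1`. The forecaster reasoned at once that the two new bonds should form to different degrees. As drawn, from left to right, this step is a 1,3-dipolar cycloaddition of an azide to an alkyne. Partner A is `[N-:7]=[N+:8]=[N:9]c1cccc(Cl)c1`, which bears N7, N8 and N9, and partner B is `[CH:3]#[C:5]c1ccco1`, which bears C3 and C5.

What in the drawing could tell the two ends of the triple bond apart? C3 carries a hydrogen, and C5 carries the furyl ring. On the azide, N9 bears the chloroaryl group, and N7 is the end nitrogen. The forecaster reasoned that C3 is open to approach, so that the contact with N9 could be fairly tight. It expected N7-C5 to trail because the furyl ring shields C5 and its conjugation resists early bending. The forecaster pictured a saddle with N9-C3 noticeably shorter than N7-C5.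

What would the climb cost? The forecaster argued that the azide must bend and the alkyne must distort while the ring closes, and that this work should fix the height of the barrier. It concluded with a figure for the electronic barrier above the separated molecules. Where on the path should the saddle lie? The forecaster reasoned that the step should be strongly exothermic. It concluded that the transition state should be early, with long forming bonds on the reactant side of the path.

Each of these claims needs a number, and the sceptic's opening question is a plain one: is there a saddle linking the two molecules to the ring? The path has a single stage. The optimised saddle has a single imaginary frequency of 380i cm-1. What moves in that mode? Of the stretching of the two forming bonds in the imaginary mode, N9-C3 makes up 37%, and of the stretching of the two forming bonds in the imaginary mode, N7-C5 makes up 63%.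

How far apart do the reacting atoms stand at that point? On the side of the hydrogen-bearing carbon, the optimised structure has an N9-C3 distance of 2.18 Å at the transition state. The forecast of 2.18 Å for N9-C3 came out exactly right, which counts as a hit. On the side of the furyl-bearing carbon, the same structure has an N7-C5 distance of 2.21 Å. As for this second contact, the forecast of 2.30 Å for N7-C5 came out 0.09 Å too long, which counts as a hit. For scale, the finished ring has an N9-C3 distance of 1.36 Å at the product end of the path and an N7-C5 distance of 1.37 Å.

How much bonding is present at these distances? By bond order is meant the Wiberg bond order in the IAO basis, by charge the IAO charge, at B3LYP-D3(BJ)/def2-SVP. The bond order of N9-C3 at the transition state, 0.28, and that of N7-C5, 0.28, are about the same. At the transition state, N9-C3 and N7-C5 are about equally far along, and the two forming bonds have made 22% of their change in bond order on average at the transition state. What of the bonds that the reactants bring along? The saddle has an N9-N8 bond order of 1.42 at the transition state, an N8-N7 bond order of 2.15 and a C3-C5 bond order of 2.44. The blind forecast that the transition state would be early holds: the transition state is early.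

Has charge passed from one molecule to the other by then? The saddle carries a net charge of -0.01 e on partner A at the transition state and a net charge of 0.01 e on partner B at the transition state. Which pair of frontier orbitals stands closer? The azide side offers the HOMO of partner A at -6.6 eV at B3LYP-D3(BJ)/def2-SVP and the LUMO of partner A at -1.4 eV at B3LYP-D3(BJ)/def2-SVP. The alkyne side offers the HOMO of partner B at -6.2 eV at B3LYP-D3(BJ)/def2-SVP and the LUMO of partner B at -0.9 eV at B3LYP-D3(BJ)/def2-SVP. Across the two molecules, the gap from the HOMO of partner A to the LUMO of partner B at B3LYP-D3(BJ)/def2-SVP, 5.7 eV, is larger than the gap from the HOMO of partner B to the LUMO of partner A at B3LYP-D3(BJ)/def2-SVP, 4.8 eV.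

That leaves the energies, and their convention has to be stated: unless something else is named, an energy here is an electronic energy at ωB97M-V/def2-TZVP on geometries from B3LYP-D3(BJ)/def2-SVP in the gas phase and a barrier is counted from the separated molecules. What separates the two ends of the path? The calculation gives a reaction energy of -73.3 kcal/mol at ωB97M-V/def2-TZVP//B3LYP-D3(BJ)/def2-SVP in the gas phase, in electronic energy, between the separate, relaxed molecules of the two sides. And how high is the pass between them? The climb comes out as a barrier of 18.8 kcal/mol at ωB97M-V/def2-TZVP//B3LYP-D3(BJ)/def2-SVP in the gas phase, in electronic energy, above the separated molecules. The blind forecast of 24.5 kcal/mol for the barrier in electronic energy above the separated molecules at ωB97M-V/def2-TZVP//B3LYP-D3(BJ)/def2-SVP in the gas phase came out 5.7 kcal/mol too high.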